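Two groups sit at the reacting atoms of `[CH3:5][OH:3].CCOC(C)(C)[CH:6]=[O:9]>>[CH2:5]=[O:3].CCOC(C)(C)[CH2:6][OH:9]`: a hydroxyl group on C5 of methanol, and an aldehyde group whose carbon C6 stands next to a carbon bearing an ethoxy group and two methyl groups.

The step drawn here, read from left to right, is an uncatalysed transfer of two hydrogens from an alcohol to a carbonyl group.

The alcohol, `[CH3:5][OH:3]`, has C5 joined to O3 by a single bond, with H3 on O3 and H5 among the three hydrogens on C5. The carbonyl partner, `CCOC(C)(C)[CH:6]=[O:9]`, has a double bond between C6 and O9, and C6 carries one hydrogen of its own. Two bonds break, H5-C5 and O3-H3, and two bonds form, H5-C6 and H3-O9. H5 passes from C5 to C6, and H3 passes from O3 to O9. C5-O3 rises to a double bond, which gives formaldehyde, `C=O`. C6-O9 drops to a single bond, which gives the alcohol `CCOC(C)(C)[CH2:6][OH:9]`, where C6 is a methylene carbon.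

Each barrier stands above the separated molecules; the barriers told here are electronic energies, all at B3LYP-D3(BJ)/def2-SVP; every structure stays as optimised in the gas phase; a solvent model changes the energy alone. This step has a barrier of 19.5 kcal/mol in the gas phase and one of 22.0 kcal/mol in a conductor-like polarizable continuum model of acetonitrile: the change of medium shifts the barrier by +2.5 kcal/mol. Taking the 249 counted steps of the class together, a median shift of +2.4 kcal/mol is found, and a span of +1.7 kcal/mol to +3.0 kcal/mol for eight of ten; this step, itself counted, lies within that span. Turning to a further step of this class, to get the barrier in the conductor-like model of acetonitrile, add 2.4 kcal/mol to the one in the gas phase; the margin that goes with the estimate is 0.7 kcal/mol (so far does the span reach from its median); the margin speaks of the shift alone and leaves open whether the continuum model is right. On the present step 19.5 kcal/mol plus 2.4 kcal/mol comes out at 21.9 kcal/mol, and the calculation in the conductor-like model of acetonitrile has 22.0 kcal/mol, and that leaves 0.1 kcal/mol, inside the margin; had nothing been added, 2.5 kcal/mol would lie between the two. On the same geometries the more reliable ωB97M-V/def2-TZVP gives this step a gas-phase barrier of 28.8 kcal/mol.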